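`CC(C)C/[N:9]=[C:5](\C)[N:7]=[N+:4]=[N-:3]`

The question asks how high the barrier of this step is, and which of several correct numbers that word can stand for. Start with the groups on the reacting atoms. C5 carries a methyl group and is drawn with a double bond to N9, and N9 carries an isobutyl group. C5 also carries N7, the near end of the chain N7, N4, N3, in which N4 bears a formal positive charge and the terminal N3 a formal negative one. The reaction as drawn is `CC(C)C/[N:9]=[C:5](\C)[N:7]=[N+:4]=[N-:3]>>CC(C)C[n:9]1[c:5](C)[n:7][n:4][n:3]1`. As drawn, from left to right, this step is an azide-tetrazole ring closure. N9-N3 forms as the one new bond, and it joins the two ends of the chain N9, C5, N7, N4, N3. The links C5-N7, N9-C5 and N4-N3 remain in place as sides of the new ring. The product is a five-membered ring of four nitrogens and one carbon, with the methyl group on the carbon and the isobutyl group on a nitrogen.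

How high is the saddle point between these two structures? What number stands for that height in each kind of energy? From which minimum is it counted? For the count, barriers are counted from the reactant at its lowest located minimum; unless something else is named they are given in electronic energy, in the gas phase, at ωB97M-V/def2-TZVP//B3LYP-D3(BJ)/def2-SVP. The calculation finds a barrier in electronic energy above the reactant at its lowest located minimum at ωB97M-V/def2-TZVP//B3LYP-D3(BJ)/def2-SVP in the gas phase that comes to 14.2 kcal/mol.

Now go through the kinds of energy in turn, beginning with the zero-point energy. Next comes a barrier in electronic energy with zero-point energy above the reactant at its lowest located minimum at ωB97M-V/def2-TZVP//B3LYP-D3(BJ)/def2-SVP in the gas phase that comes to 13.9 kcal/mol. At the level of the geometry, going from electronic energy to electronic energy with zero-point energy at B3LYP-D3(BJ)/def2-SVP in the gas phase moves the barrier, counted from the reactant at its lowest located minimum, by 0.3 kcal/mol, which counts as about the same. The enthalpy is the following rung, and here the step has a barrier in enthalpy above the reactant at its lowest located minimum at ωB97M-V/def2-TZVP//B3LYP-D3(BJ)/def2-SVP in the gas phase that comes to 13.5 kcal/mol. Likewise, going from electronic energy to enthalpy at B3LYP-D3(BJ)/def2-SVP in the gas phase moves the barrier, counted from the reactant at its lowest located minimum, by 0.7 kcal/mol, which counts as about the same.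

The free energy of activation is the difference in free energy between the transition state and the reactant, at a given temperature and standard state. For this step the calculation reports a barrier in free energy (harmonic, 1 atm) above the reactant at its lowest located minimum at ωB97M-V/def2-TZVP//B3LYP-D3(BJ)/def2-SVP in the gas phase that comes to 14.3 kcal/mol. At the level of the geometry, going from electronic energy to free energy (harmonic, 1 atm) at B3LYP-D3(BJ)/def2-SVP in the gas phase moves the barrier, counted from the reactant at its lowest located minimum, by 0.0 kcal/mol, which counts as about the same. A change of standard state brings a barrier in free energy (harmonic, 1 M) above the reactant at its lowest located minimum at ωB97M-V/def2-TZVP//B3LYP-D3(BJ)/def2-SVP in the gas phase that comes to 14.3 kcal/mol. The treatment of the low modes is the next choice, and it brings a barrier in free energy (low modes after Grimme, 1 atm) above the reactant at its lowest located minimum at ωB97M-V/def2-TZVP//B3LYP-D3(BJ)/def2-SVP in the gas phase that comes to 14.5 kcal/mol. With both choices made, the step has a barrier in free energy (low modes after Grimme, 1 M) above the reactant at its lowest located minimum at ωB97M-V/def2-TZVP//B3LYP-D3(BJ)/def2-SVP in the gas phase that comes to 14.5 kcal/mol.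

From where is the count made? Each barrier in the list above starts at the reactant in its lowest minimum. The minimum at the reactant end of the path is a starting point of its own. Here the step has a barrier in electronic energy above the minimum at the reactant end of the path at ωB97M-V/def2-TZVP//B3LYP-D3(BJ)/def2-SVP in the gas phase that comes to 14.2 kcal/mol.

Where does the step lead? The step shows a -17.3 kcal/mol reaction energy in electronic energy between the minima at the two ends of the path at B3LYP-D3(BJ)/def2-SVP in the gas phase. The step has a -23.1 kcal/mol reaction energy in electronic energy between the minima at the two ends of the path at ωB97M-V/def2-TZVP//B3LYP-D3(BJ)/def2-SVP in the gas phase.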